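`CC[C:1]#[N+:5][O-:9].O=C1C=C(F)C(=O)[CH:2]=[CH:6]1`

Five atoms make up the ring in which the bonds change: C1, N5 and O9 come from one molecule, C2 and C6 from the other.

The chain C1, N5, O9 belongs to propionitrile oxide, `CC[C:1]#[N+:5][O-:9]`. An ethyl group sits on C1, C1 is triple-bonded to N5, and O9 hangs on N5. N5 carries a formal positive charge and O9 a formal negative one.

The partner is fluoro-para-benzoquinone, `O=C1C=C(F)C(=O)[CH:2]=[CH:6]1`. Its six-membered ring holds two carbonyl groups para to each other and two carbon-carbon double bonds. One of those double bonds carries the fluorine. The other joins C2 and C6, and each of these two atoms bears one hydrogen and no other substituent. C2 is bonded to the carbonyl carbon whose other ring neighbour is the fluorine-bearing carbon. C6 is bonded to the other carbonyl carbon, whose other ring neighbour is the ring carbon with a hydrogen.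

Now the reaction itself. C1-C6 forms and O9-C2 forms, and these two new bonds close the ring. C6-C2 drops to a single bond. C1-N5, a triple bond as drawn in the oxide, is drawn as a double bond in the product, and the formal charges on N5 and O9 are gone there.

The product, `CC[C:1]1=[N:5][O:9][C@H:2]2C(=O)C(F)=CC(=O)[C@@H:6]12`, is bicyclic: a five-membered dihydroisoxazole ring fused to a six-membered ring. The two rings share the bond between C2 and C6. The ethyl group stays on C1, which is now a ring carbon. C2 carries O9, one hydrogen and the carbonyl carbon beside the fluorine-bearing carbon. C6 carries C1, one hydrogen and the other carbonyl carbon. Both carbonyl groups survive, and so does the fluorine-bearing double bond. As drawn, C2 and C6 are both stereocentres.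

A card of this reaction's class is counted over 54 reactions that we have computed ourselves, each with a path that joins its two ends; each is, as drawn, a 1,3-dipolar cycloaddition of a nitrile oxide to an alkene; all of them pair a nitrile oxide with a doubly activated cyclic alkene. Energies are electronic energies at ωB97M-V/def2-TZVP//B3LYP-D3(BJ)/def2-SVP in the gas phase; a barrier counts from the separated molecules. From 5.1 kcal/mol to 12.6 kcal/mol run the middle eight tenths of the card's barriers; the median of all is 7.4 kcal/mol. As an estimate for a member left out, the median of the others has a mean absolute error of 2.3 kcal/mol; for 56% of the members it lies within two kcal/mol. For this reaction the estimate, the median of the other members, is 7.5 kcal/mol. Calculated, the barrier is 6.8 kcal/mol. Among the card's barriers this one lies inside the span that holds eight of ten. The estimate came out 0.7 kcal/mol too high, a miss smaller than the card's mean error of 2.3 kcal/mol. At the saddle point, for C1-C6 eight of ten of the card's reactions have 2.11 Å to 2.24 Å, the card estimates 2.17 Å, and the calculation gives 2.12 Å; for O9-C2 eight of ten of the card's reactions have 2.20 Å to 2.38 Å, the card estimates 2.29 Å, and the calculation gives 2.24 Å. The saddle point is early, judged by how far the bond changes have come.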